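`[CH:2]#[N+:7][NH-:8].FC(F)(F)c1cccc(C[C:4]#[CH:6])c1`

Five atoms make up the ring in which the bonds change: C2, N7 and N8 from one partner, C4 and C6 from the other. The reaction as drawn is `[CH:2]#[N+:7][NH-:8].FC(F)(F)c1cccc(C[C:4]#[CH:6])c1>>FC(F)(F)c1cccc(C[c:4]2[cH:2][n:7][nH:8][cH:6]2)c1`.

In `[CH:2]#[N+:7][NH-:8]` a chain of three heavy atoms runs from C2 through N7 to N8. C2 is the terminal carbon and carries one hydrogen, and a triple bond joins it to N7. N7 bears the formal positive charge, while N8 bears the formal negative charge and one hydrogen. In `[CH:6]#[C:4]Cc1cccc(C(F)(F)F)c1` a triple bond joins C4 and C6. C6 is the terminal carbon with its hydrogen. C4 is linked through a methylene group to a benzene ring, which carries the trifluoromethyl group in the meta position.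

Two bonds form: C2-C4 and N8-C6. Each joins an end of the chain to an end of the triple bond, so a five-membered ring closes. In `FC(F)(F)c1cccc(C[c:4]2[cH:2][n:7][nH:8][cH:6]2)c1` that ring has C4 bound to C2, C2 to N7, N7 to N8, N8 to C6 and C6 to C4. The methylene group stands on C4, and the drawn product carries no formal charge.

As drawn, from left to right, this step is a 1,3-dipolar cycloaddition of a nitrile imine to an alkyne.

The bond orders are of Wiberg's kind, in the IAO basis and the charges are IAO charges. The path runs in one stage.

Where along the path does the transition state lie? The calculation finds that the transition state lies at 22% of the stretch of the path in which the bonds change.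

How far have the two forming bonds come at the transition state? Early or late is judged here by the bond orders: on average the two forming bonds have come 17% of their way at the transition state (early under 40%, late over 60%), which makes it early; the place on the way, in per cent of the stretch, is a second measure.

Unless something else is named, an energy here is an electronic energy at B3LYP-D3(BJ)/def2-SVP in the gas phase and a barrier is counted from the complex of the two partners. How high is the transition state? The saddle point of the path carries a barrier of 10.8 kcal/mol at B3LYP-D3(BJ)/def2-SVP in the gas phase, in electronic energy, above the complex of the two partners. Beside it stands a barrier of 12.7 kcal/mol at ωB97M-V/def2-TZVP//B3LYP-D3(BJ)/def2-SVP in the gas phase, in electronic energy, above the complex of the two partners.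

Along the stretch, what do C2-C4 and N8-C6 measure? 26% of the way along the stretch of the path in which the bonds change, the electronic energy at B3LYP-D3(BJ)/def2-SVP in the gas phase lies 10.5 kcal/mol above the complex of the two partners; C2-C4 measures 2.27 Å (bond order 0.28), N8-C6 measures 2.35 Å (0.26).

And further along, what do C2-C4 and N8-C6 measure? 98% of the way along that stretch, the energy lies at -92.4 kcal/mol; C2-C4 measures 1.45 Å (bond order 1.23), N8-C6 measures 1.46 Å (1.18).

The path goes on beyond the point at 98% of that stretch: the energy there is still 11.8 kcal/mol above the minimum at the product end of the path. The calculation gives a reaction energy of -104.2 kcal/mol at B3LYP-D3(BJ)/def2-SVP in the gas phase, in electronic energy, between the minima at the two ends of the path.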